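`CS[C:8](=[S:6])[O:9][c:2]1ccc(N(C)C(C)=O)cc1`

The bonds to look for are C2-S6, which has to be made, and C2-O9, which has to be broken, in this drawing: `CS[C:8](=[S:6])[O:9][c:2]1ccc(N(C)C(C)=O)cc1>>CS[C:8]([S:6][c:2]1ccc(N(C)C(C)=O)cc1)=[O:9]`. As drawn, from left to right, this step is a 1,3 shift of an aryl group from oxygen to sulfur in O-aryl thiono compounds.

On the left stands a dithiocarbonate with a carbon-sulfur double bond. Its central carbon, C8, is bonded to three atoms: S6 by the double bond, O9 by a single bond, and the sulfur of a methylthio group. O9 has two partners, C8 and the ring carbon C2, and it ties the central carbon to a benzene ring. C2 has two further ring carbons as neighbours and carries no hydrogen. Para to C2, the ring bears an amide nitrogen, and that nitrogen has one methyl group and one acetyl group on it. S6 at this stage has C8 as its one partner and stands at the end of the chain C2, O9, C8, S6.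

On the right stands the isomer with a carbon-oxygen double bond, a dithiocarbonate again, now with two singly bonded sulfur atoms on C8. C2 passes from O9 to S6. C2-S6 is the new bond between the ring and sulfur, and S6 is now the link between the ring and C8. C2-O9 is lost, and O9 is left with C8 as its one partner. O9-C8 rises to a double bond. C8-S6 drops to a single bond. Neither side carries a formal charge.

The geometries come from B3LYP-D3(BJ)/def2-SVP and stay the same at both levels; a reaction energy is the difference between the reactant and the product, each at its lowest located minimum; all energies are electronic energies in the gas phase. From M06-2X/def2-TZVP to ωB97M-V/def2-TZVP this step's reaction energy goes from -13.8 kcal/mol to -14.9 kcal/mol: the reaction energy shifts by -1.1 kcal/mol. In this class, with 253 steps counted, the shift has its median at -1.2 kcal/mol; -1.5 kcal/mol to -1.1 kcal/mol holds eight of ten; among those counted, this step lies at the upper end of that span. With a further step of this class in hand, its reaction energy at M06-2X/def2-TZVP less 1.2 kcal/mol stands for the one at ωB97M-V/def2-TZVP, usually to within 0.3 kcal/mol (how far that span reaches from its median); the margin is on the shift between the two levels alone, not on how accurate either level is. Worked on this step, -13.8 kcal/mol less 1.2 kcal/mol makes -15.0 kcal/mol; at ωB97M-V/def2-TZVP the calculation gives -14.9 kcal/mol; the two values lie 0.1 kcal/mol apart, inside the margin; taken over unchanged, the value at M06-2X/def2-TZVP would lie 1.1 kcal/mol from the one at ωB97M-V/def2-TZVP.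

How often such an estimate holds was counted on some computed cases of the class; for further cases it may hold less often.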